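In `C[SiH:6](C)[O:3]/[CH:4]=[CH:5]\[C:9](C1OCCO1)=[O:1]>>C[SiH:6](C)[O:1]/[C:9](C1OCCO1)=[CH:5]\[CH:4]=[O:3]`, O1-Si6 has to form and O3-Si6 has to break, and those are the only two bonds made and broken. The silyl group starts on O3 and ends on O1, and the chain between those two oxygens rearranges its double bonds. C4-O3 rises to a double bond, C9-C5 rises to a double bond, O1-C9 drops to a single bond and C5-C4 drops to a single bond. The five-membered ring with its two oxygens stays on C9 on both sides of the arrow, and none of its bonds change.

The step drawn here, read from left to right, is a 1,5-shift of a silyl group between the two oxygens of a silyl enol ether of a 1,3-dicarbonyl compound.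

A synthetic chemist reading this result wants two things. How high is the barrier for carrying silicon from O3 to O1? And how far does that number differ from one level of theory to another? The saddle point and the minima on both sides were optimised at B3LYP-D3(BJ)/def2-SVP in the gas phase, and every other level is a single point on those geometries.

Unless something else is named, an energy here is an electronic energy at B3LYP-D3(BJ)/def2-SVP in the gas phase, and a barrier is counted from the reactant at its lowest located minimum.

Take the shifts first, starting with the level that keeps the basis set of the geometry. Set against B3LYP-D3(BJ)/def2-SVP, B3LYP/def2-SVP//B3LYP-D3(BJ)/def2-SVP moves the barrier, counted from the reactant at its lowest located minimum, by 0.5 kcal/mol, which counts as about the same, both in electronic energy in the gas phase. Now the basis set changes and the name of the functional stays. Set against B3LYP-D3(BJ)/def2-SVP, B3LYP-D3(BJ)/def2-TZVP//B3LYP-D3(BJ)/def2-SVP raises the barrier, counted from the reactant at its lowest located minimum, by 1.6 kcal/mol, both in electronic energy in the gas phase. Three further levels keep that new basis set, each with a functional of its own. Set against B3LYP-D3(BJ)/def2-SVP, M06-2X/def2-TZVP//B3LYP-D3(BJ)/def2-SVP raises the barrier, counted from the reactant at its lowest located minimum, by 2.5 kcal/mol, both in electronic energy in the gas phase. For the second of the three, set against B3LYP-D3(BJ)/def2-SVP, PBE0-D3(BJ)/def2-TZVP//B3LYP-D3(BJ)/def2-SVP moves the barrier, counted from the reactant at its lowest located minimum, by 0.3 kcal/mol, which counts as about the same, both in electronic energy in the gas phase. And for the third, set against B3LYP-D3(BJ)/def2-SVP, ωB97X-D/def2-TZVP//B3LYP-D3(BJ)/def2-SVP raises the barrier, counted from the reactant at its lowest located minimum, by 2.3 kcal/mol, both in electronic energy in the gas phase.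

So what height does a chemist planning around this step read at each level? In the calculation, the barrier in electronic energy above the reactant at its lowest located minimum in the gas phase, always with the saddle point and the minima on both sides as optimised at B3LYP-D3(BJ)/def2-SVP, comes to 7.8 kcal/mol at B3LYP-D3(BJ)/def2-SVP, 7.2 kcal/mol at B3LYP/def2-SVP, 9.4 kcal/mol at B3LYP-D3(BJ)/def2-TZVP, 10.2 kcal/mol at M06-2X/def2-TZVP, 7.4 kcal/mol at PBE0-D3(BJ)/def2-TZVP and 10.1 kcal/mol at ωB97X-D/def2-TZVP.

One question remains for the same structures: what energy change goes with the whole step, from the left side of the arrow to the right? Moving the silyl group from O3 to O1 comes with a -1.9 kcal/mol reaction energy in electronic energy between the separate, relaxed molecules of the two sides at B3LYP-D3(BJ)/def2-SVP in the gas phase and with a -1.2 kcal/mol reaction energy in electronic energy between the separate, relaxed molecules of the two sides at B3LYP/def2-SVP//B3LYP-D3(BJ)/def2-SVP in the gas phase. The same move carries a -1.3 kcal/mol reaction energy in electronic energy between the separate, relaxed molecules of the two sides at B3LYP-D3(BJ)/def2-TZVP//B3LYP-D3(BJ)/def2-SVP in the gas phase and a -1.1 kcal/mol reaction energy in electronic energy between the separate, relaxed molecules of the two sides at M06-2X/def2-TZVP//B3LYP-D3(BJ)/def2-SVP in the gas phase. Two levels remain, and there the move carries a -1.1 kcal/mol reaction energy in electronic energy between the separate, relaxed molecules of the two sides at PBE0-D3(BJ)/def2-TZVP//B3LYP-D3(BJ)/def2-SVP in the gas phase and a -1.1 kcal/mol reaction energy in electronic energy between the separate, relaxed molecules of the two sides at ωB97X-D/def2-TZVP//B3LYP-D3(BJ)/def2-SVP in the gas phase.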